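A: In `C/[CH:2]=[CH:4]/[N-:6][N+:7]#[C:3]c1cc(F)cc(F)c1>>C[C@@H:2]1[CH:4]=[N:6][N:7]=[C:3]1c1cc(F)cc(F)c1` the one bond to be made is C3-C2, and no bond has to break.

B: What else has to change in the drawing?

A: C4-C2 drops to a single bond, and N6-C4 rises to a double bond. C3-N7 is drawn triple on the left and double on the right. The open chain closes to a five-membered ring, with the methyl group on C2 and the difluorophenyl group on C3.

B: What class of step is that?

A: The step drawn here, read from left to right, is a 1,5-electrocyclisation of an N-vinyl nitrile imine.

B: Where do the structures of the path come from?

A: The saddle point and the minima on both sides were optimised at B3LYP-D3(BJ)/def2-SVP. Every other level is a single point on those structures.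

B: Then the open questions are plain. How high is the barrier at that level, which way does the step lie in energy, and how far do the numbers differ at the other levels?

A: One convention comes first: unless something else is named, barriers are counted from the reactant at its lowest located minimum and given in electronic energy, in the gas phase, at B3LYP-D3(BJ)/def2-SVP. The calculation gives a barrier that comes to 17.5 kcal/mol in electronic energy above the reactant at its lowest located minimum at B3LYP-D3(BJ)/def2-SVP in the gas phase.

B: And for the whole step?

A: Here the computed value is a reaction energy of -36.8 kcal/mol in electronic energy between the reactant and the product, each at its lowest located minimum at B3LYP-D3(BJ)/def2-SVP in the gas phase.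

B: Take the basis set next. What does B3LYP-D3(BJ)/def2-TZVP give?

A: This single point yields a barrier that comes to 16.1 kcal/mol in electronic energy above the reactant at its lowest located minimum at B3LYP-D3(BJ)/def2-TZVP//B3LYP-D3(BJ)/def2-SVP in the gas phase. For the whole step it has a reaction energy of -37.4 kcal/mol in electronic energy between the reactant and the product, each at its lowest located minimum at B3LYP-D3(BJ)/def2-TZVP//B3LYP-D3(BJ)/def2-SVP in the gas phase.

B: What is the shift in the barrier?

A: In electronic energy in the gas phase, the change from B3LYP-D3(BJ)/def2-SVP to B3LYP-D3(BJ)/def2-TZVP//B3LYP-D3(BJ)/def2-SVP lowers the barrier, counted from the reactant at its lowest located minimum, by 1.4 kcal/mol.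

B: What does the remaining single point give, with functional and basis set both changed?

A: The single point on the same saddle point carries a barrier that comes to 14.4 kcal/mol in electronic energy above the reactant at its lowest located minimum at ωB97X-D/6-311+G(d,p)//B3LYP-D3(BJ)/def2-SVP in the gas phase. The step as a whole comes out with a reaction energy of -47.9 kcal/mol in electronic energy between the reactant and the product, each at its lowest located minimum at ωB97X-D/6-311+G(d,p)//B3LYP-D3(BJ)/def2-SVP in the gas phase.

B: And the shift against the level of the optimisation?

A: In electronic energy in the gas phase, the change from B3LYP-D3(BJ)/def2-SVP to ωB97X-D/6-311+G(d,p)//B3LYP-D3(BJ)/def2-SVP lowers the barrier, counted from the reactant at its lowest located minimum, by 3.1 kcal/mol.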